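`CO[c:4]1[cH:6][cH:8]o[cH:9]1.C/[CH:5]=[CH:1]/[N+](=O)[O-]`

Two new bonds have to be made here, C8-C5 and C9-C1, and nothing is cut outright. The furan `CO[c:4]1[cH:6][cH:8]o[cH:9]1` offers C8 and C9, the two ring carbons next to its oxygen, and the nitroalkene `C/[CH:5]=[CH:1]/[N+](=O)[O-]` offers C5, which carries the methyl group, and C1, which carries the nitro group. In the drawn product `CO[C:4]1=[CH:6][C@@H:8]2O[C@H:9]1[C@@H:1]([N+](=O)[O-])[C@@H:5]2C` the C5-C1 bond drops to a single bond, and C6-C4 rises to a double bond, still bearing the methoxy group on C4. The oxygen of the furan ends up as a bridge between C8 and C9. At the saddle point the reacting atoms form a ring of six atoms, and the approach is exo.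

How high is the hill between the two starting molecules and this bicyclic product, and what does the product give back? How firmly does the answer depend on the method chosen? A convention comes before any energy: the level is B3LYP-D3(BJ)/def2-SVP in the gas phase and the energies are given in electronic energy, unless something else is named; a barrier is counted from the separated molecules. All structures were optimised at that level; every other level only re-evaluates the energy on those structures.

At the geometry's own level the calculation finds a barrier of 14.1 kcal/mol in electronic energy above the separated molecules at B3LYP-D3(BJ)/def2-SVP in the gas phase. The product comes with a -15.0 kcal/mol reaction energy in electronic energy between the separate, relaxed molecules of the two sides at B3LYP-D3(BJ)/def2-SVP in the gas phase.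

Next, keeping the same basis set, comes a barrier of 10.4 kcal/mol in electronic energy above the separated molecules at PBE0-D3(BJ)/def2-SVP//B3LYP-D3(BJ)/def2-SVP in the gas phase. As for the shift, set against B3LYP-D3(BJ)/def2-SVP, PBE0-D3(BJ)/def2-SVP//B3LYP-D3(BJ)/def2-SVP lowers the barrier, counted from the separated molecules, by 3.8 kcal/mol, both in electronic energy in the gas phase. For the product this level has a -24.1 kcal/mol reaction energy in electronic energy between the separate, relaxed molecules of the two sides at PBE0-D3(BJ)/def2-SVP//B3LYP-D3(BJ)/def2-SVP in the gas phase.

Then the two levels that share another basis set. One of them yields a barrier of 15.0 kcal/mol in electronic energy above the separated molecules at M06-2X/6-311+G(d,p)//B3LYP-D3(BJ)/def2-SVP in the gas phase. Set against B3LYP-D3(BJ)/def2-SVP, M06-2X/6-311+G(d,p)//B3LYP-D3(BJ)/def2-SVP moves the barrier, counted from the separated molecules, by 0.9 kcal/mol, which counts as about the same, both in electronic energy in the gas phase. Its companion returns a barrier of 17.4 kcal/mol in electronic energy above the separated molecules at ωB97X-D/6-311+G(d,p)//B3LYP-D3(BJ)/def2-SVP in the gas phase. Set against B3LYP-D3(BJ)/def2-SVP, ωB97X-D/6-311+G(d,p)//B3LYP-D3(BJ)/def2-SVP raises the barrier, counted from the separated molecules, by 3.3 kcal/mol, both in electronic energy in the gas phase.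

The remaining level puts the saddle point at a barrier of 17.8 kcal/mol in electronic energy above the separated molecules at ωB97M-V/def2-TZVP//B3LYP-D3(BJ)/def2-SVP in the gas phase. Set against B3LYP-D3(BJ)/def2-SVP, ωB97M-V/def2-TZVP//B3LYP-D3(BJ)/def2-SVP raises the barrier, counted from the separated molecules, by 3.6 kcal/mol, both in electronic energy in the gas phase.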